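`CC(C)C[C@@H:8]1[CH:4]=[CH:7][O:6]1`

The only substituent in sight is an isobutyl group on C8, the ring carbon that also carries one hydrogen and is bonded to the ring oxygen O6. Next to C8 stands C4, a ring carbon with one hydrogen, and C4 is joined by a double bond to C7, which has one hydrogen as well and is bonded to O6. The step as drawn is `CC(C)C[C@@H:8]1[CH:4]=[CH:7][O:6]1>>CC(C)C/[CH:8]=[CH:4]/[CH:7]=[O:6]`. The starting material is a four-membered ring of three carbons and one oxygen, with one double bond inside it.

Now read across the arrow. The product has no ring: it is an open chain, an unsaturated aldehyde, built from the same atoms, so nothing is added or lost. O6-C8 breaks, and that one cut opens the ring. O6-C7 rises to a double bond, and C7 is the aldehyde carbon in the product. C4-C8 rises to a double bond, drawn trans in the product. C7-C4 drops to a single bond. One bond breaks and none forms; the other three changes are changes of order. The drawing shows a single molecule with no reagent and no catalyst, so the question for a synthetic chemist is how high the barrier is for this ring to open on its own.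

No structure was relaxed in a solvent: each number there rests on single points at the gas-phase geometries and is set against the gas phase; energies are electronic, at B3LYP-D3(BJ)/def2-SVP, the barrier counted from the minimum at the reactant end of the path; 0.5 kcal/mol or less counts as about the same. The calculation puts this ring opening at a barrier of 22.6 kcal/mol in the gas phase. The bond that breaks joins the ring oxygen to the carbon with the isobutyl chain. With the conductor-like model, acetonitrile lowers the barrier by 1.7 kcal/mol; toluene lowers it by 0.9 kcal/mol. C4 and C7 each keep their one hydrogen from reactant to product. With SMD, acetonitrile lowers the barrier by 1.4 kcal/mol; toluene lowers it by 0.8 kcal/mol. C8 is drawn as a stereocentre in the reactant and carries no stereo mark in the product. Which of the two continuum models is used, the conductor-like one or SMD, moves the barrier by no more than 0.5 kcal/mol for either solvent. By charge is meant the IAO charge. The labelled atoms are C8, C4, C7 and O6, the atoms of the ring as drawn: O6-C8 breaks, O6-C7 rises to a double bond, C4-C8 rises to a double bond and C7-C4 drops to a single bond. The labelled atoms bear 0.18 e more charge, whatever its sign, at the transition state than at the reactant end of the path. In every 100 steps computed alike whose labelled atoms bear over 0.10 e more charge, signs aside, at the transition state, acetonitrile in the conductor-like model lowers the barrier in 64, raises it in 16 and leaves it about the same in 20: this step belongs to the 64 with the lower barrier; in SMD acetonitrile lowers this step's barrier.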